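`CC(=O)[CH:7]=[N+:2]=[N-:6].C1COC([C:4]#[N:1])O1>>CC(=O)[C@H:7]1[N:2]=[N:6][N:1]=[C:4]1C1OCCO1`

`CC(=O)[CH:7]=[N+:2]=[N-:6].c1coc([C:4]#[N:1])n1>>CC(=O)[C@@H:7]1[N:2]=[N:6][N:1]=[C:4]1c1ncco1`

As drawn, from left to right, either reaction is a 1,3-dipolar cycloaddition of a diazo compound to a cyano group.

The single change between the two structures is the ring carried by the cyano group: a 1,3-dioxolan-2-yl group in the 1,3-dioxolan-2-yl member, an oxazol-2-yl group in the oxazol-2-yl member. The first ring is saturated, has five members including two oxygens, and is joined through the carbon between those oxygens. The second ring also has five members, with one oxygen, one nitrogen and two ring double bonds, and is joined through the carbon between its oxygen and its nitrogen. The other partner is the same diazo compound in both members. Its chain runs C7, N2, N6, with a formal positive charge on N2 and a formal negative charge on N6, and C7 bears one hydrogen and an acetyl group. In the cyano group, C4 is triply bonded to N1. Two bonds form in both reactions: C7-C4 and N6-N1. C7-N2 drops to a single bond, and C4-N1 drops to a double bond. The changed group sits on C4, an atom that gains a bond. Each product contains the ring C7, N2, N6, N1, C4, drawn with double bonds at N2-N6 and C4-N1. In it, C7 carries the hydrogen and the acetyl group, and C4 carries the changed group.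

Each structure is the one optimised in the gas phase, with the solvent model added by a single-point calculation; both members' barriers are counted from the separated molecules; at 1.0 kcal/mol or less a gap counts as too close to call; the barriers are given in electronic energy, all of them at B3LYP-D3(BJ)/def2-SVP. In the gas phase one finds a barrier of 16.5 kcal/mol for the 1,3-dioxolan-2-yl member and of 17.6 kcal/mol for the oxazol-2-yl member; between the two lies a gap of 1.1 kcal/mol, the 1,3-dioxolan-2-yl member being the lower. The barriers in a conductor-like polarizable continuum model of acetonitrile are 18.7 kcal/mol for the 1,3-dioxolan-2-yl member and 18.5 kcal/mol for the oxazol-2-yl member: 0.2 kcal/mol apart, and so too close to call. Set against the gas phase, the conductor-like model of acetonitrile moves the 1,3-dioxolan-2-yl member's barrier by +2.2 kcal/mol and the oxazol-2-yl member's by +0.9 kcal/mol: the gap (the oxazol-2-yl member's barrier less the 1,3-dioxolan-2-yl member's) goes from +1.1 kcal/mol to -0.2 kcal/mol and so moves by 1.3 kcal/mol. For the 32 pairs counted in this class, which 31 reactions make up, a gap moves by 1.0 kcal/mol in the median where a barrier moves by 0.9 kcal/mol (sizes alone), and by 2.3 kcal/mol or less in eight pairs of ten; among the 23 pairs with a called gap in the gas phase the order is the same in the conductor-like model of acetonitrile for 20, the other way round for none and too close to call for 3; this pair is one of those counted. If a further pair of this class is in question, the gap in the gas phase stands for the gap in the conductor-like model of acetonitrile, give or take 2.3 kcal/mol in eight cases of ten; a barrier's own median move, 0.9 kcal/mol, does not exceed a gap's 1.0 kcal/mol; the 2.3 kcal/mol comes from the spread of the gaps' moves and says nothing of the error of the continuum model. The gap of this pair moves by 1.3 kcal/mol, which lies within the 2.3 kcal/mol that covers eight cases of ten; the order of the two is called in the gas phase and too close to call in the conductor-like model of acetonitrile.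

How often such an estimate holds was counted on some computed cases of the class; for further cases it may hold less often.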